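`[CH2:6]=[N+:8]=[N-:5].CC(=O)O[CH:4]=[C:7](C)C>>CC(=O)O[C@H:4]1[CH2:6][N:8]=[N:5][C:7]1(C)C`

`[CH2:6]=[N+:8]=[N-:5].COC(=O)[CH:4]=[C:7](C)C>>COC(=O)[C@@H:4]1[CH2:6][N:8]=[N:5][C:7]1(C)C`

One class holds both reactions shown: taken from left to right as drawn, either one is a 1,3-dipolar cycloaddition of a diazo compound to an alkene.

The single change between the acetoxy member and the methoxycarbonyl member is the group on C4. The acetoxy member has an acetoxy group there, attached through its single-bonded oxygen; the methoxycarbonyl member has a methoxycarbonyl group, attached through its carbonyl carbon.

Left-hand side, both members: two molecules. One is diazomethane, with its methylene carbon C6 double-bonded to N8, N8 double-bonded to the terminal N5, a formal plus on N8 and a formal minus on N5. The other is the alkene with its C4-C7 double bond; C4 carries one hydrogen and the varied group, and C7 carries two methyl groups.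

Right-hand side, both members: one molecule, a ring of five atoms running C4, C6, N8, N5, C7 and back to C4, with no formal charges.

Two bonds form: C6-C4 and N5-C7. C6-N8 drops to a single bond, and so does C4-C7.

C4 is one of the atoms whose bonds change, so the varied group sits directly on such an atom on both sides. On the left-hand side, C7 is the neighbouring alkene carbon; on the right-hand side, the group hangs off the ring at C4, with C6 and C7 as the ring neighbours of C4.

One definition serves both members: right-hand side less left-hand side, taken between the separate, relaxed molecules of the two sides; lower means further towards the negative; at 1.0 kcal/mol or less apart, two reaction energies are too close to call; only the kind of energy changes; level and medium stay B3LYP-D3(BJ)/def2-SVP and the gas phase; the structures of reactants and products were optimised once, at B3LYP-D3(BJ)/def2-SVP, and their harmonic frequencies come from that level too; a molecule's zero-point-corrected energy takes in, beside the electronic energy, the energy that its harmonic vibrations keep at absolute zero.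

For the reaction energy in electronic energy the calculation returns -33.6 kcal/mol for the acetoxy member and -31.9 kcal/mol for the methoxycarbonyl member; the acetoxy member's reaction energy is the lower of the two, by 1.7 kcal/mol.

In the zero-point-corrected energy, -27.9 kcal/mol is computed as the reaction energy of the acetoxy member, -26.3 kcal/mol as that of the methoxycarbonyl member: the acetoxy member is lower in reaction energy by 1.6 kcal/mol.

Subtracting the acetoxy member's reaction energy from the methoxycarbonyl member's gives the energy of a formal exchange: the methoxycarbonyl member's reaction forwards, the acetoxy member's backwards.

From electronic energy to the zero-point-corrected energy, +5.7 kcal/mol is the shift of the acetoxy member's reaction energy and +5.6 kcal/mol that of the methoxycarbonyl member's; that takes the difference from +1.7 kcal/mol to +1.6 kcal/mol: a change of 0.1 kcal/mol.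

Within the class (132 counted pairs from 150 reactions), one reaction energy shifts by 5.4 kcal/mol and a pair's difference by 0.2 kcal/mol (median sizes); in eight pairs out of ten the difference changes by 0.4 kcal/mol at most; for the 92 pairs that can be ranked in electronic energy, the ranking in the zero-point-corrected energy is the same in 87, reversed in none and too close to call in 5; this pair was itself counted.

If a further pair from the class is to be judged, take the difference as it stands in electronic energy and use that value in the zero-point-corrected energy: eight pairs out of ten stay within 0.4 kcal/mol; the ranking is kept in 87 of 92 ranked pairs; the 0.2 kcal/mol of a difference compares with 5.4 kcal/mol for a reaction energy on its own: at least double; the counts compare one setting with the other and give no verdict on the harmonic treatment.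

Carried over unchanged, this pair's difference would be off by 0.1 kcal/mol, within the 0.4 kcal/mol allowed; in electronic energy as in the zero-point-corrected energy, the lower reaction energy belongs to the acetoxy member.

How often such an estimate holds was counted on some computed cases of the class; for further cases it may hold less often.

B3LYP-D3(BJ)/def2-SVP puts the electronic reaction energies too high: on the same geometries ωB97M-V/def2-TZVP gives -40.7 kcal/mol for the acetoxy member and -38.5 kcal/mol for the methoxycarbonyl member.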